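`C[N-:4][N+:1]#[C:8]C(F)(F)F.O=C(C(F)(F)F)[C:9]1=[CH:6]CCC1`

I have two bonds to make, C8-C9 and N4-C6, and none to break: `C[N-:4][N+:1]#[C:8]C(F)(F)F.O=C(C(F)(F)F)[C:9]1=[CH:6]CCC1>>C[N:4]1[N:1]=[C:8](C(F)(F)F)[C@@:9]2(C(=O)C(F)(F)F)CCC[C@@H:6]12`. I take the left molecule. N4 carries the methyl group and the negative charge. N1 carries the positive charge and sits between N4 and C8. C8 bears the trifluoromethyl group and is drawn triple to N1. Now the right molecule. C9 and C6 share the double bond of a ring of five carbons. C9 also bears a carbonyl group, and that carbonyl carbon holds another trifluoromethyl group. C6 carries one hydrogen.

I map the atoms. C8 bonds to C9. N4 bonds to C6. I commit to that. C9-C6 drops to a single bond. C8-N1 is drawn triple on the left and double on the right. The atoms N4, N1, C8, C9 and C6 close a new ring, and C9-C6 stays shared with the old ring. The methyl group stays on N4. The carbonyl group stays on C9. C8 keeps its trifluoromethyl group. The right side of the drawing shows C9 and C6 as stereocentres.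

As drawn, from left to right, this step is a 1,3-dipolar cycloaddition of a nitrile imine to an alkene.

Now I turn to the calculation. The level is B3LYP-D3(BJ)/def2-SVP in the gas phase, the energies are given in electronic energy and a barrier is counted from the complex of the two partners, unless something else is named. Bond orders are Wiberg bond orders in the IAO basis. I look at C8 against C9, and at N4 against C6. At 2% of the stretch of the path in which the bonds change, the electronic energy at B3LYP-D3(BJ)/def2-SVP in the gas phase is 3.2 kcal/mol above the complex of the two partners, with C8-C9 at 2.71 Å (bond order 0.05), N4-C6 at 2.59 Å (0.08).

Now the saddle. Where does the transition state lie? The transition state comes at 31% of the stretch of the path in which the bonds change. How far have the bond changes come there? Judged by how far the bond changes have come at the transition state, 21% on average (under 40% early, over 60% late), the transition state is early; the per cent of the stretch says where it lies on the way, which is another measure. How high is it? The climb comes out as a barrier of 5.5 kcal/mol at B3LYP-D3(BJ)/def2-SVP in the gas phase, in electronic energy, above the complex of the two partners. Beside it I set a barrier of 7.9 kcal/mol at ωB97M-V/def2-TZVP//B3LYP-D3(BJ)/def2-SVP in the gas phase, in electronic energy, above the complex of the two partners. Along the path the bonds change in one stage.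

I return to C8 and C9, and to N4 and C6. At 76% of the stretch of the path in which the bonds change, the electronic energy at B3LYP-D3(BJ)/def2-SVP in the gas phase is 17.5 kcal/mol below the complex of the two partners, with C8-C9 at 1.93 Å (bond order 0.70), N4-C6 at 1.79 Å (0.77). The path goes on beyond the point at 76% of that stretch: the energy there is still 40.5 kcal/mol above the minimum at the product end of the path. The step as a whole has a -58.0 kcal/mol reaction energy at B3LYP-D3(BJ)/def2-SVP in the gas phase, in electronic energy, between the minima at the two ends of the path.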